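`C[C:5](C)=[N+:3](C1CC1)[BH3-:7]`

C5 carries two methyl groups and is drawn double-bonded to N3; N3 also bears a cyclopropyl group and B7, and B7 holds three hydrogens, H7 among them: `C[C:5](C)=[N+:3](C1CC1)[BH3-:7]>>C[CH:5](C)[N:3](C1CC1)[BH2:7]`. The step drawn here, read from left to right, is a hydride shift from boron to carbon in the Lewis adduct of a borane and an imine. The step starts from the Lewis adduct of the borane and the imine, and the B-N bond stays; the saddle point and the path are computed here for that adduct alone, in the gas phase. The reactant, `[BH3-:7][N+:3](=[C:5](C)C)C1CC1`, is overall neutral, with a formal plus charge on N3 and a formal minus charge on B7. B7-H7 breaks and H7-C5 forms, with H7 passing from B7 to C5. C5-N3 drops to a single bond. In the product, `[BH2:7][N:3]([CH:5](C)C)C1CC1`, C5 with its two methyl groups and H7 makes up an isopropyl group on N3, and B7 holds two hydrogens. N3 and B7 are formally neutral there. Barriers are told in electronic energy, at B3LYP-D3(BJ)/def2-SVP; as its zero a barrier has the reactant at its lowest located minimum; the structures are the gas-phase ones throughout, and a solvent model is laid on them in single-point calculations. This step's barrier stands at 25.4 kcal/mol in the gas phase and at 27.2 kcal/mol in a conductor-like polarizable continuum model of toluene: a change of +1.8 kcal/mol. Taking the 108 counted steps of the class together, the shift of the barrier has +1.4 kcal/mol as its median and +1.0 kcal/mol to +1.8 kcal/mol as the span of eight in ten; this step belongs to those counted and lies at the upper edge of that span. When a further step of the class is taken up, add 1.4 kcal/mol to the value in the gas phase, and the result estimates that step's barrier in the conductor-like model of toluene, plus or minus 0.4 kcal/mol (so far does the span reach from its median); what the margin covers is the shift's spread among the counted steps, not a model's error. On the present step 25.4 kcal/mol plus 1.4 kcal/mol comes out at 26.8 kcal/mol, beside 27.2 kcal/mol computed in the conductor-like model of toluene; the gap, 0.4 kcal/mol, lies inside the margin; without the 1.4 kcal/mol of the rule the gap is 1.8 kcal/mol.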